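`CCC(=O)[C:4]1=[CH:7][O:6][C:9]1(C)C>>CCC(=O)[C:4]([CH:7]=[O:6])=[C:9](C)C`

`C[C:9]1(C)[O:6][CH:7]=[C:4]1C1CC1>>C[C:9](C)=[C:4](C1CC1)[CH:7]=[O:6]`

Read from left to right, both reactions drawn here are of one class: each is a four-electron ring opening of a 2H-oxete.

One change separates the two drawings: the group on C4. The reaction drawn first is the propanoyl member, with a propanoyl group there, attached through its carbonyl carbon; the one drawn second is the cyclopropyl member, with a cyclopropyl group attached through a ring carbon. Everything else is shared. Each reactant is a four-membered ring of three carbons and one oxygen, with one carbon-carbon double bond in the ring. Going round it: C4 is double-bonded to C7, C7 carries one hydrogen and is bonded to O6, O6 is bonded to C9, and C9 carries two methyl groups and is bonded to C4. In both reactions O6-C9 breaks, and no bond forms between atoms that were apart. As drawn, O6-C7 rises to a double bond, C4-C9 rises to a double bond, and C7-C4 drops to a single bond. The changed group sits next to the breaking bond: C4 is bonded to C9, one end of it, and C4 keeps the same three neighbours. Each product is an aldehyde, with O6 as the carbonyl oxygen on C7, and C4 is double-bonded to C9. The propanoyl member's product also still has its ketone carbonyl. The cyclopropyl ring stays closed.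

The barriers are told at B3LYP-D3(BJ)/def2-SVP, in the gas phase, all of them; a barrier means, for both members, the height above the reactant at its lowest located minimum; no structure is optimised anew for the other kind of energy: geometries and harmonic frequencies are those of B3LYP-D3(BJ)/def2-SVP; no lower barrier is named where the two lie within 1.0 kcal/mol; zero-point-corrected means that the zero-point energy of the harmonic vibrations is added to the electronic energy.

In electronic energy one finds a barrier of 19.7 kcal/mol for the propanoyl member and of 25.6 kcal/mol for the cyclopropyl member: the two lie 5.9 kcal/mol apart, and the propanoyl member has the lower barrier.

In the zero-point-corrected energy, the propanoyl member has a barrier of 17.9 kcal/mol and the cyclopropyl member one of 23.9 kcal/mol; the propanoyl member's is the lower by 6.0 kcal/mol.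

The barriers move by -1.8 kcal/mol for the propanoyl member and by -1.7 kcal/mol for the cyclopropyl member between electronic energy and the zero-point-corrected energy; the gap, the cyclopropyl member's barrier less the propanoyl member's, goes from +5.9 kcal/mol to +6.0 kcal/mol: a move of 0.1 kcal/mol.

Over 368 counted pairs, made of 264 reactions of this class, a gap moves by 0.1 kcal/mol in the median where a barrier moves by 1.8 kcal/mol (sizes alone), and by 0.3 kcal/mol or less in eight pairs of ten; the order that is called in electronic energy, in 296 pairs, stands in the zero-point-corrected energy in 291, is turned round in none and is too close to call in 5; this pair is among those counted.

If a further pair of this class is in question, the gap in the zero-point-corrected energy is estimated as the gap in electronic energy, plus or minus 0.3 kcal/mol in eight cases of ten; a barrier by itself moves by 1.8 kcal/mol in the median, at least twice as far as a gap (0.1 kcal/mol); the 0.3 kcal/mol comes from the spread of the gaps' moves and holds nothing of the error of the harmonic treatment.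

The gap of this pair moves by 0.1 kcal/mol, which lies within the 0.3 kcal/mol of eight in ten; the pair's order holds: the propanoyl member has the lower barrier in electronic energy and in the zero-point-corrected energy.

How often such an estimate holds was counted on some computed cases of the class; for further cases it may hold less often.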